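`C[Se:9]c1ccncc1.C1CC1[C:8](=[O:4])[O:5][OH:3]`

Can you walk me through this reaction, bond by bond, from the structures onward?

Gladly, and we will take it slowly. Start with the bonds that have to be made and broken: Se9-O3 and H3-O4 form, while O3-H3 and O3-O5 break, in the reaction `C[Se:9]c1ccncc1.C1CC1[C:8](=[O:4])[O:5][OH:3]>>C[Se@:9](c1ccncc1)=[O:3].C1CC1[C:8]([OH:4])=[O:5]`. As drawn, from left to right, this step is an oxidation of a selenide to the selenoxide by a peracid.

Now read the two partners as drawn. In the selenide, Se9 carries a methyl group and a pyridine ring, joined at the ring carbon opposite the nitrogen. In the peracid, C8 carries a three-membered carbon ring, a double bond to O4 and a single bond to O5; O5 is joined to O3, and O3 carries H3. So O3 is handed from O5 to Se9, and H3 is handed from O3 to O4. On the acid side, O5-C8 rises to a double bond and C8-O4 drops to a single bond. The methyl group, the pyridine ring and the three-membered ring appear unchanged on both sides of the reaction as drawn.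

Before we walk the path, two conventions. Unless something else is named, an energy here is an electronic energy at B3LYP-D3(BJ)/def2-SVP in the gas phase and a barrier is counted from the complex of the two partners. Bond orders are Wiberg bond orders in the IAO basis.

Keep your eye on Se9-O3, O3-O5, O3-H3 and H3-O4 in the calculation: at 2% of the stretch of the path in which the bonds change, the electronic energy at B3LYP-D3(BJ)/def2-SVP in the gas phase is 10.7 kcal/mol above the complex of the two partners, with Se9-O3 at 2.63 Å (bond order 0.09), H3-O4 at 1.79 Å (0.09), O3-H3 at 0.99 Å (0.75), O3-O5 at 1.47 Å (0.89).

Where does the transition state lie? The transition state lies at 38% of the stretch of the path in which the bonds change. How high is it? The calculation gives a barrier of 15.3 kcal/mol at B3LYP-D3(BJ)/def2-SVP in the gas phase, in electronic energy, above the complex of the two partners. Beside it stands a barrier of 23.6 kcal/mol at ωB97M-V/def2-TZVP//B3LYP-D3(BJ)/def2-SVP in the gas phase, in electronic energy, above the complex of the two partners.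

How far have the bonds moved by that point? The four forming and breaking bonds have made 24% of their change in bond order at the transition state, on average: by that measure (under 40% early, over 60% late) it is early; where it lies on the way, in per cent of the stretch, is another measure. And what of O3-H3 there? O3-O5 is further along than O3-H3 at the transition state, and at the transition state, O3-H3 is less advanced than Se9-O3.

Do the bonds change together or one after the other? Along the path Se9-O3 changes before O3-H3, and along the path O3-H3 lags behind O3-O5. And the two bonds at H3, H3-O4 and O3-H3? Along the path H3-O4 and O3-H3 change together. Along the path the bonds change in one stage.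

How far along the stretch does each bond get to the midpoint of its change? O3-O5 reaches half of its change at 43% of the stretch of the path in which the bonds change, and Se9-O3 reaches half of its change at 52% of that stretch. For the two bonds at H3, H3-O4 reaches half of its change at 91% of that stretch, and O3-H3 reaches half of its change at 91% of that stretch.

Turn now to H3 and O4, with Se9-O3 and O3-O5 still in view: at 100% of the stretch of the path in which the bonds change, the electronic energy at B3LYP-D3(BJ)/def2-SVP in the gas phase is 7.0 kcal/mol below the complex of the two partners, with Se9-O3 at 1.78 Å (bond order 1.05), H3-O4 at 1.08 Å (0.62), O3-H3 at 1.48 Å (0.24), O3-O5 at 2.33 Å (0.04). At 100% of that stretch the path is not yet at its end: the energy there lies 23.8 kcal/mol above the minimum at the product end of the path. The step as drawn has a reaction energy of -30.8 kcal/mol at B3LYP-D3(BJ)/def2-SVP in the gas phase, in electronic energy, between the minima at the two ends of the path.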